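The path starts at its reactant end, where no bond has started to change yet and two separate molecules stand side by side. What does the whole step look like as drawn? The step is `CC=[C:9]=[O:7].CO[C:6](C)=[C:1]=O>>C/C=[C:9]1/[O:7][C:1](=O)[C@@:6]1(C)OC`. As drawn, from left to right, this step is a [2+2] cycloaddition of two ketenes to a 4-alkylidene beta-lactone (the diketene type).

Which molecule brings C9 and O7? It is `CC=[C:9]=[O:7]`, a ketene. O7 is a terminal oxygen, bonded to C9 alone by a double bond. C9 is doubly bonded on its other side to a carbon that carries a methyl group and one hydrogen. C9 itself carries no substituent: its only neighbours are O7 and that carbon.

Which molecule brings C1 and C6? It is `CO[C:6](C)=[C:1]=O`, also a ketene. C1 is its central carbon, doubly bonded to a terminal oxygen on one side and to C6 on the other. C6 carries a methyl group and a methoxy group, and it has no hydrogen. The oxygen on C1 has no label, and its double bond to C1 stands on both sides of the scheme.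

Which new bonds join the two molecules? Two bonds form. C6-C9 joins the carbon with the methyl and methoxy groups to the central carbon of the other ketene. C1-O7 joins the central carbon of the methoxy ketene to the terminal oxygen of the other ketene.

What becomes of the bonds already present? No bond breaks as drawn. C6-C1 drops to a single bond. C9-O7 drops to a single bond. The double bond from C9 to the carbon with the methyl group and the hydrogen stands on both sides of the scheme.

What stands at the product end? The product `C/C=[C:9]1/[O:7][C:1](=O)[C@@:6]1(C)OC` has a four-membered ring, with C9, O7, C1 and C6 in that order around it. O7 is the ring oxygen, bonded to C9 and to C1. C1 carries the carbonyl oxygen outside the ring. C9 carries a double bond outside the ring to the carbon with the methyl group and the hydrogen. C6 now has four single bonds, to C1, to C9, to the methyl group and to the methoxy group, and it is drawn with a defined configuration.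

A bond's progress is the share made of its change in Wiberg bond order from end to end of the path; the energies, electronic, in the gas phase, at B3LYP-D3(BJ)/def2-SVP, count from the complex of the two partners. This step's barrier is 18.7 kcal/mol and its reaction energy -35.5 kcal/mol. At the saddle point C6-C9 measures 2.09 Å (bond order 0.33) and C1-O7 measures 2.23 Å (bond order 0.17).

At the saddle point the two forming bonds have come 25% of their way on the mean; its class, 251 steps computed alike, has a median of 33%, with eight of ten from 26% to 44%: this step lies at the lower edge of that span, within a point of its end. These steps split at their median reaction energy, -30.8 kcal/mol: the more downhill half has its saddle points at a median of 28%, the other half at 39%: in this class the bonds have come less far at the saddle points of the more downhill steps; this step is of the more downhill half. From class to class: of the 87 classes computed alike, the third whose median reaction energies are the most downhill (-107.9 kcal/mol to -31.5 kcal/mol) has its classes' saddle points at a median of 27%, the middle third 39%, the third at the uphill end (-9.5 kcal/mol to +39.7 kcal/mol) 51%; this step's class, at -30.8 kcal/mol, is of the middle third; for related steps textbooks know this direction, the more downhill the earlier the saddle point, as the Hammond postulate.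

Over the steps of this step's class the bond in C6-C9's place is the further along at the saddle point in 97 of every 100, the one in C1-O7's place in 0; in 3 the two are level or no call can be made; in this step C6-C9 is the further along. Eight of ten or more of the steps of this step's class keep within 11 points of its median; allow for as much on a next step of the class; less far the more downhill that next step is.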